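Start at the reactant end of the path, before any bond has started to change. There sits the ring `C[C@H:6]1[CH2:5][C:4](C(F)F)=[N:7]1`. The whole step is drawn as `C[C@H:6]1[CH2:5][C:4](C(F)F)=[N:7]1>>C/[CH:6]=[N:7]\[C:4](C(F)F)=[CH2:5]`. As drawn, from left to right, this step is a four-electron ring opening of a 1-azetine.

Read the reactant the way you read any building block on a drawing. It is a single ring of four atoms, three carbons and one nitrogen, with one double bond in it. Going round the ring, C4 is doubly bonded to N7, N7 is singly bonded to C6, C6 is singly bonded to C5, and C5 is singly bonded back to C4.

Each ring atom carries something different. C4 has no hydrogen, and its one outside substituent is a difluoromethyl group. C5 is a plain methylene with two hydrogens. C6 carries one hydrogen and a methyl group, and it is the stereocentre of the molecule, drawn with a defined configuration. N7 has its two ring neighbours and nothing else. The two ends of the bond that is going to break therefore differ: C5 bears hydrogens alone, and C6 bears the methyl group. The difluoromethyl group stands on the carbon next to C5, and that same carbon is also the neighbour of the nitrogen.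

Now the other end of the step, the open chain `[CH2:5]=[C:4](/[N:7]=[CH:6]\C)C(F)F`. Read along it, C5 is a terminal methylene doubly bonded to C4. C4 still bears the difluoromethyl group and is singly bonded to N7. N7 is doubly bonded to C6, and C6 ends the chain with its hydrogen and its methyl group. The ring is gone, and the four atoms now stand in a row.

Comparing the two drawings gives the bond changes. C5-C6 breaks, and it is the one bond that breaks. C5-C4 rises to a double bond. N7-C6 rises to a double bond. C4-N7 drops to a single bond. The stereocentre at C6 is gone in the product, where that carbon is part of a double bond. How far has the breaking of C5-C6 come at the saddle point?

A bond's progress is the share made of its change in Wiberg bond order from end to end of the path; the energies, electronic, in the gas phase, at B3LYP-D3(BJ)/def2-SVP, count from the minimum at the reactant end of the path. The barrier comes to 37.7 kcal/mol, the reaction energy to -7.0 kcal/mol. At the saddle point C5-C6 measures 2.16 Å (bond order 0.55). 46%: so far the breaking bond has come at the saddle point; over 284 steps of the class, computed alike, the median is 46%, and the middle eight tenths run from 44% to 50%: this step lies inside that span. These steps split at their median reaction energy, -6.2 kcal/mol: the more downhill half has its saddle points at a median of 45%, the other half at 47%: in this class the bonds have come less far at the saddle points of the more downhill steps; this step is of the more downhill half. Its class beside two others computed alike, in the order of their median reaction energies; each gives that median and the median of how far the bonds have come at the saddle points: a 1,3-dipolar cycloaddition of a nitrile ylide to an alkene, 166 steps: -61.9 kcal/mol, 23%; a [2+2] cycloaddition of a ketene with an alkene to a cyclobutanone, 53 steps: -28.4 kcal/mol, 41%; this step's class, 284 steps: -6.2 kcal/mol, 46%. Eight of ten or more of the steps of this step's class keep within 4 points of its median; allow for as much on a next step of the class; less far the more downhill that next step is. At the more reliable ωB97M-V/def2-TZVP the median reaction energy for the 1,3-dipolar cycloaddition of a nitrile ylide to an alkene would be about -70 kcal/mol in place of -61.9 kcal/mol.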